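The question: for the step `c1cc([N:8]=[C:2]=[N:3]c2ccoc2)co1.C[C:1](=[O:4])[OH:6]>>C[C:1]([O:4]/[C:2]([NH:8]c1ccoc1)=[N:3]\c1ccoc1)=[O:6]`, how far along its path does the saddle point lie, and where does that place the step among the steps of its class?

Three bonds have to be made or broken: N8-H6 forms, C2-O4 forms and O6-H6 breaks. One reactant is the carbodiimide `c1cc([N:8]=[C:2]=[N:3]c2ccoc2)co1`, the other is the carboxylic acid `C[C:1](=[O:4])[OH:6]`, and the product is `C[C:1]([O:4]/[C:2]([NH:8]c1ccoc1)=[N:3]\c1ccoc1)=[O:6]`.

As drawn, from left to right, this step is an addition of a carboxylic acid to a carbodiimide over a ring of six, giving the O-acylisourea.

In the carbodiimide, C2 stands between N8 and N3, with a double bond to each, and bears no other group. Each of N8 and N3 carries a furan ring, bound through a ring carbon that has no bond to the ring oxygen. The two nitrogens are alike as drawn, and the labels tell them apart: N8 is the one that takes up H6. In the acid, C1 bears a methyl group, a double bond to O4 and a single bond to O6, and O6 carries H6.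

H6 passes from O6 to N8. O4, the carbonyl oxygen of the acid, becomes bonded to C2. The oxygen that bonds to C2 and the oxygen that gives up H6 are therefore two different atoms of one carboxyl group. The two carbon-oxygen bonds of that group change as drawn: O4-C1 drops to a single bond and C1-O6 rises to a double bond. On the carbodiimide side, N8-C2 drops to a single bond, and C2-N3 is drawn double on both sides of the reaction.

In the product, C2 carries O4, N8 and N3, and still no hydrogen. N8 carries the former H6, its furan ring and C2, while N3 carries its furan ring and C2. C1 keeps its methyl group and stays bonded to O4 and O6. The product contains every atom of both reactants, and the furan rings and the methyl group are drawn unchanged.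

Energies are electronic, at B3LYP-D3(BJ)/def2-SVP in the gas phase, counted from the complex of the two partners; how far a bond has come means the share made of its change in Wiberg bond order between the path's two ends.

The barrier comes to 15.8 kcal/mol, the reaction energy to -6.6 kcal/mol.

The saddle point has N8-H6 at 1.26 Å (bond order 0.45), C2-O4 at 1.98 Å (bond order 0.31) and O6-H6 at 1.21 Å (bond order 0.42).

The 47 steps of its class, computed alike, have a median of 48% for how far the three forming and breaking bonds have come at the saddle point, and eight of ten lie between 43% and 51%; here it is 43% on the mean: this step lies at the lower edge of that span, within a point of its end.

Up to a reaction energy of -5.9 kcal/mol, their median, these steps make up the more downhill half, with saddle points at a median of 47%; the other half at 50%: in this class the bonds have come less far at the saddle points of the more downhill steps; this step is of the more downhill half.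

Three classes, computed alike and ordered by their median reaction energies, each with that median and, behind it, the median of how far the bonds have come at its saddle points: a gas-phase insertion of a singlet carbene into the O-H bond of a single alcohol molecule, 86 steps: -65.5 kcal/mol, 48%; a 1,3-dipolar cycloaddition of a diazo compound to an imine, 66 steps: -14.9 kcal/mol, 37%; this step's class, 47 steps: -5.9 kcal/mol, 48%.

A next step of this step's class has 5 points to allow for around the class's median: eight of ten or more of its steps keep within that; less far the more downhill that next step is.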